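Notes to self on a pair that differs in one group. Read the drawings to begin with. The hydroxy member is `C/[CH:4]=[C:9](/O)[C:7](=O)[CH2:2]N` and goes to `C[CH:4]([C:9](O)=[C:7]=O)[CH2:2]N`; the amino member is `C/[CH:4]=[C:9](/N)[C:7](=O)[CH2:2]N` and goes to `C[CH:4]([C:9](N)=[C:7]=O)[CH2:2]N`. In both reactants C4 bears a methyl group and is double-bonded to C9. C9 is bonded to the carbonyl carbon C7, and C7 bears the aminomethyl carbon C2. Between reactant and product C2-C4 forms and C2-C7 breaks. The drawn structures also show that C9-C4 drops to a single bond and C7-C9 rises to a double bond. The reacting atoms form a ring of four atoms at the transition state. The varied group sits on C9, which is bonded to C4 and to C7 but has the same neighbours on both sides of the reaction.

What would one expect from the structures alone? The forecaster reasoned that the amino group gives electron density to the C4-C9 double bond and the carbonyl group more strongly than the hydroxy group does (a mistake as to the carbonyl group, since a donor on C9 is cross-conjugated with it and donates only into the C4-C9 double bond). It reasoned that this would stabilise the amino reactant more than the hydroxy reactant. The forecaster argued that at the transition state the double bond is being taken apart, and that a strong donor on C9 would then have little to give. It expected the hydroxy group to stabilise its reactant less and to give up less at the transition state. The forecaster therefore expected the hydroxy member to have the lower barrier, by a clear margin.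

Convention for the energies: what follows is electronic energy at B3LYP-D3/TZVP in the gas phase wherever nothing else is named, with each barrier counted from the reactant as the data set optimised it on its own. The energies are the RGD1 data set's own, at B3LYP-D3/TZVP; the set assigned each saddle point to its reaction with a trained classifier and reports no path followed from any of them at a DFT level; bond orders and charges are ours, at B3LYP-D3(BJ)/def2-SVP on the data set's geometries. On which member it is: the blind forecast that the hydroxy member would have the lower barrier does not hold: the barrier in electronic energy at B3LYP-D3/TZVP in the gas phase (above the reactant as the data set optimised it on its own) for the amino member, 77.8 kcal/mol, is lower than that for the hydroxy member, 84.0 kcal/mol. For the size of the gap, the blind forecast of 3.0 kcal/mol for the gap by which the hydroxy member would lie below the other, both barriers taken in electronic energy at B3LYP-D3/TZVP in the gas phase (above the reactant as the data set optimised it on its own), came out 9.2 kcal/mol too large. Stated from one member to the other, the barrier in electronic energy at B3LYP-D3/TZVP in the gas phase (above the reactant as the data set optimised it on its own) of the hydroxy member lies 6.2 kcal/mol above that of the amino member.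

Now the two saddle points, side by side. For the words used below, by bond order is meant the Wiberg bond order in the IAO basis, by charge the IAO charge, at B3LYP-D3(BJ)/def2-SVP on the data set's geometries. The group stands on C9, next to C4. The bond to ask about is the new one at C4: C2-C4 at the transition state of the hydroxy member, 2.60 Å, is longer than that bond at the transition state of the amino member, 2.47 Å. Then the bond that breaks at C7: C2-C7 at the transition state of the hydroxy member, 2.40 Å, is longer than that bond at the transition state of the amino member, 2.33 Å. Within each member the two bonds can be set against each other. In the calculation at the transition state of the hydroxy member, C2-C4 is less advanced than C2-C7, and at the transition state of the amino member, C2-C4 is less advanced than C2-C7. As to where the saddle point lies, the transition state is central in both members.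

Charges next. On the carbon that receives C2, the charge on C4 at the transition state of the hydroxy member, -0.15 e, is more negative than that at the transition state of the amino member, -0.11 e. For the other reacting atoms, the two members are about the same in the charge on C2 and the charge on C7, all at the transition state.

The product side is worth noting too: the reaction energy in electronic energy at B3LYP-D3/TZVP in the gas phase (between the molecules of the two sides, each as the data set optimised it on its own) for the amino member, 13.1 kcal/mol, is lower than that for the hydroxy member, 18.9 kcal/mol.

Which distance at the transition state goes along with the barrier in this pair?

In this pair the lower barrier in electronic energy at B3LYP-D3/TZVP in the gas phase goes with the shorter C2-C4 distance at the transition state.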